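`c1c(Cl)cc2nc(SCC[C:1]([N:9]3[CH2:4][CH2:3][CH:2]([CH2:6][CH2:7]3)[S:8](=O)(=O)C)=[O:5])oc2c1`

A: An acyl group sits on N9 and a methylsulfonyl group on C2, at opposite ends of the ring. The ring neighbours of N9 are C4 and C7, and those of C2 are C3 and C6.

B: The carbonyl carbon C1 bears O5 and an arm that runs through a thioether sulfur to a chlorinated benzoxazole. Here is the drawing: `c1c(Cl)cc2nc(SCC[C:1]([N:9]3[CH2:4][CH2:3][CH:2]([CH2:6][CH2:7]3)[S:8](=O)(=O)C)=[O:5])oc2c1`.

A: The moving part is the ring itself, C3-C4-N9-C7-C6-C2, with both groups riding on it.

B: What is the step?

A: The step is a piperidine ring passing out of its chair.

B: Which method gave the numbers?

A: OrbMol v2 (a neural network potential) gave both energies and geometries.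

B: The forecaster saw the lone pair of N9 delocalised into the carbonyl on C1, which left N9 nearly flat and pre-paid part of the angle change needed to leave the chair. Softer torsions about N9 seemed offset by an amide plane that resisted twisting, and the forecaster judged that these effects roughly cancelled, leaving a barrier near that of a plain carbocycle. The forecaster pictured the crest as a half-chair or envelope, with eclipsing cheapest where the flat nitrogen sat inside the near-planar section. The sulfonyl group on C2 was thought to swing from equatorial to an isoclinal position without being forced axial, adding little cost through gauche contacts with the hydrogens on C3 and C6. The forecaster also took the dipoles to shift only slightly and the remote arm simply to follow, perhaps shaving off a little energy. On those grounds the forecaster committed to a figure for the barrier and placed the twist-boat product some way above the chair.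

A: What did the calculation find for the shapes along the path?

B: A chair stands at the start and a boat-like form at the end. S8 on C2 is equatorial in the starting chair.

A: What stands behind those geometries?

B: The potential was trained to match ωB97M-V with def2-TZVPD.

A: How does the ring move along the path?

B: The ring's puckering amplitude moves from 0.57 Å through 0.57 Å at the top of the barrier to 0.73 Å. In the chair the total of the bond angles around N9 is about 360°, at the top of the barrier 360°, in the boat-like form about 360°. At the top of the barrier the twist about N9-C1 (zero when flat) comes to about 0°.

A: What about the energies?

B: Barriers start from the starting form, as gas-phase electronic energy. The path crosses a saddle point 4.0 kcal/mol above the start. A single starting conformer lies behind the barrier.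

A: And the forecast?

B: The forecast of 10.2 kcal/mol for the barrier lay 6.2 kcal/mol too high.

A: What of the end point?

B: The end minus the start comes to 0.2 kcal/mol, and the two count as level. The other chair lies beyond this step and was not computed.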